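I have two molecules and one fork. One is `c1ccc([C:8]#[N+:3][S-:6])cc1`: a phenyl ring on C8, C8 triple-bonded to N3, the formal plus on N3, and S6 at the end with the formal minus. The other is `Fc1cccc([CH:2]=[CH2:7])c1`: a fluorophenyl ring on C2, and C2 double-bonded to the terminal carbon C7.

The three-atom unit offers two ends, C8 and S6. The double bond offers two ends as well, C2 and C7. There are two ways to pair them. I write one out: `c1ccc([C:8]#[N+:3][S-:6])cc1.Fc1cccc([CH:2]=[CH2:7])c1>>Fc1cccc([C@@H:2]2[S:6][N:3]=[C:8](c3ccccc3)[CH2:7]2)c1`. Here C8-C7 forms and S6-C2 forms, and the substituted carbon C2 becomes bonded to sulfur. This is the substituted carbon at sulfur path, and its product is `Fc1cccc([C@H]2CC(c3ccccc3)=NS2)c1`. I write the other out too: `c1ccc([C:8]#[N+:3][S-:6])cc1.Fc1cccc([CH:2]=[CH2:7])c1>>Fc1cccc([C@@H:2]2[C:8](c3ccccc3)=[N:3][S:6][CH2:7]2)c1`. Here C8-C2 forms and S6-C7 forms, and C2 becomes bonded to C8. This is the substituted carbon at carbon path, and its product is `Fc1cccc([C@H]2CSN=C2c2ccccc2)c1`.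

Each product holds a five-membered ring. In one ring, S6 is joined to C2 and N3, and C7 is joined to C2 and C8. In the other ring, S6 is joined to C7 and N3, and C2 is joined to C7 and C8. Some things stay common to both paths. C8-N3 is drawn triple in the reactant and double in each product. C7-C2 drops to a single bond. The paths differ in one thing: which end meets which.

So I have questions. How long are the forming bonds at each saddle point? Where does each transition state stand on its path? What barrier does each path have from the common zero? How do the charges on the reacting atoms compare? I fix my terms for the charges now: by bond order is meant the Wiberg bond order in the IAO basis, by charge the IAO charge, at B3LYP-D3(BJ)/def2-SVP.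

I begin with the pairing that puts C2 on sulfur. The optimised structure has 2.23 Å for C8-C7 and 2.86 Å for S6-C2 at the transition state of the substituted carbon at sulfur path. I turn to the other pairing, where I find 2.26 Å for C8-C2 and 2.52 Å for S6-C7 at the transition state of the substituted carbon at carbon path. Where do these two saddle points stand between the reactants and the products? In the calculation, the transition state is early in both paths.

Now I need heights, and one convention covers them: unless the sentence names something else, read every energy as electronic energy at ωB97M-V/def2-TZVP on geometries from B3LYP-D3(BJ)/def2-SVP in the gas phase and every barrier as measured from the separated molecules. Both paths start from the same two molecules, and I set their barriers side by side. In the computed profile, going from the substituted carbon at sulfur path to the substituted carbon at carbon path lowers the barrier in electronic energy above the separated molecules at ωB97M-V/def2-TZVP//B3LYP-D3(BJ)/def2-SVP in the gas phase by 2.7 kcal/mol, from 7.9 kcal/mol to 5.2 kcal/mol. I commit to the verdict now that those numbers stand. Of the two, the substituted carbon at carbon path is favoured over the substituted carbon at sulfur path, of the paths computed.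

What about the far end of each path? Across the two products, the reaction energy in electronic energy between the separate, relaxed molecules of the two sides at ωB97M-V/def2-TZVP//B3LYP-D3(BJ)/def2-SVP in the gas phase on the substituted carbon at sulfur path, -50.6 kcal/mol, and that on the substituted carbon at carbon path, -50.9 kcal/mol, are about the same.

Next I look inside the saddle points. C8 is the carbon that forms a new carbon-carbon bond on both paths. In the calculation, the charge on C8 at the transition state of the substituted carbon at carbon path, 0.13 e, is more positive than that at the transition state of the substituted carbon at sulfur path, 0.10 e. I go through the remaining reacting atoms one path at a time. I read a charge of 0.04 e on S6 at the transition state of the substituted carbon at sulfur path, a charge of -0.31 e on C7 and a charge of -0.12 e on C2. The other path shows a charge of 0.06 e on S6 at the transition state of the substituted carbon at carbon path, a charge of -0.17 e on C2 and a charge of -0.28 e on C7.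

I want the two barriers once more, from the calculation that built the geometries. There, the barrier in electronic energy above the separated molecules at B3LYP-D3(BJ)/def2-SVP in the gas phase on the substituted carbon at sulfur path, 2.8 kcal/mol, and that on the substituted carbon at carbon path, 2.2 kcal/mol, are about the same.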